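The two reactions can be read side by side from their drawings: `CC[C:3]#[N+:5][CH2-:7].C[C:4](C(F)(F)F)=[CH2:8]>>CC[C:3]1=[N:5][CH2:7][CH2:8][C@:4]1(C)C(F)(F)F` and `CC[C:3]#[N+:5][CH2-:7].C[C:4](C=O)=[CH2:8]>>CC[C:3]1=[N:5][CH2:7][CH2:8][C@:4]1(C)C=O`. Both start from the same partner, `[CH2-:7][N+:5]#[C:3]CC`, in which N5 stands between C3, which bears an ethyl group, and C7, a methylene end. On the alkene, C8 is a methylene end and C4 carries a methyl group and one other group. That other group is the one change: trifluoromethyl in `[CH2:8]=[C:4](C)C(F)(F)F`, formyl in `[CH2:8]=[C:4](C)C=O`. It sits directly on C4, an atom that gains a bond, as C3-C4 forms and C7-C8 forms in the same step. Each product is drawn with a five-membered ring.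

The forecaster expected the barrier to depend on how readily the alkene takes up electron density from the dipole. It reasoned that the formyl group would conjugate with the double bond. The forecaster argued that the carbonyl would spread charge from C4 onto oxygen. The trifluoromethyl group should withdraw through the sigma bonds alone. The forecaster concluded that the formyl member would have the lower barrier, and it guessed a size for the gap.

What follows is electronic energy at ωB97M-V/def2-TZVP on geometries from B3LYP-D3(BJ)/def2-SVP in the gas phase, with each barrier counted from the separated molecules, wherever nothing else is named. The blind forecast that the formyl member would have the lower barrier holds: the barrier in electronic energy above the separated molecules at ωB97M-V/def2-TZVP//B3LYP-D3(BJ)/def2-SVP in the gas phase for the trifluoromethyl member, 2.3 kcal/mol, is higher than that for the formyl member, -0.2 kcal/mol. On the size of the gap, the blind forecast of 4.0 kcal/mol for the gap by which the formyl member would lie below the other, both barriers taken in electronic energy above the separated molecules at ωB97M-V/def2-TZVP//B3LYP-D3(BJ)/def2-SVP in the gas phase, came out 1.5 kcal/mol too large, which counts as a hit. Stated from one member to the other, the barrier in electronic energy above the separated molecules at ωB97M-V/def2-TZVP//B3LYP-D3(BJ)/def2-SVP in the gas phase of the trifluoromethyl member lies 2.5 kcal/mol above that of the formyl member. For comparison, the barrier in electronic energy above the separated molecules at B3LYP-D3(BJ)/def2-SVP in the gas phase for the trifluoromethyl member, -1.0 kcal/mol, is higher than that for the formyl member, -3.9 kcal/mol.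

Now the transition states, one bond at a time. The charges are IAO charges and the bond orders are of Wiberg's kind, in the IAO basis, at B3LYP-D3(BJ)/def2-SVP. In the formyl member the transition state is s-trans: the carbonyl oxygen lies on the side of its bond to C4 away from the double bond C4-C8. The changed group stands on C4, and the new bond at that atom is C3-C4. In the calculation, the share of its change in bond order that C3-C4 has made at the transition state of the trifluoromethyl member, 20%, is larger than that at the transition state of the formyl member, 12%. The other new bond is C7-C8, and C7-C8 and C3-C4 are about equally far along at the transition state of the trifluoromethyl member. The two members are about the same in the share of its change in bond order that C7-C8 has made, the charge on C7 and the charge on C4, all at the transition state. On the position of the saddle point along the path, the transition state is early in both members. At the end of the step, the reaction energy in electronic energy between the separate, relaxed molecules of the two sides at ωB97M-V/def2-TZVP//B3LYP-D3(BJ)/def2-SVP in the gas phase for the trifluoromethyl member, -79.2 kcal/mol, is lower than that for the formyl member, -74.0 kcal/mol.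

Two reacting atoms remain. On C8, the calculation has a charge of -0.31 e on C8 at the transition state of the trifluoromethyl member beside a charge of -0.29 e on C8 at the transition state of the formyl member. At the other end of the alkene's new bonds, the charge on C3 at the transition state of the formyl member, 0.10 e, is more positive than that at the transition state of the trifluoromethyl member, 0.05 e. Does the charge on C3 at the transition state go along with the barrier?

In this pair the lower barrier in electronic energy above the separated molecules at ωB97M-V/def2-TZVP//B3LYP-D3(BJ)/def2-SVP in the gas phase goes with the more positive charge on C3 at the transition state.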